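`C[B:5](C)[C:8](C)(C)[C:4](c1ccco1)=[O:7]>>C[B:5](C)[O:7][C:4](c1ccco1)=[C:8](C)C`

`C[B:5](C)[C:8](C)(C)[C:4](C1CC1)=[O:7]>>C[B:5](C)[O:7][C:4](C1CC1)=[C:8](C)C`

Each of the two reactions drawn here, read from left to right, is a 1,3-shift of boron from carbon to oxygen in an alpha-boryl ketone.

The single change between the two structures is the group on C4: a 2-furyl group in the 2-furyl member, a cyclopropyl group in the cyclopropyl member. The 2-furyl group is a five-membered furan ring, joined through the carbon next to its ring oxygen; the cyclopropyl group is a three-membered carbon ring, joined through one of its carbons. Everything else is common to both reactants. Each is a ketone with its carbonyl group at C4-O7, and C4 is also bonded to C8. C8 carries two methyl groups and the boron atom B5, and B5 carries two methyl groups of its own. In both reactions the B5-O7 bond forms and the B5-C8 bond breaks, while C4-O7 drops to a single bond and C8-C4 rises to a double bond. The changed group sits on C4, an atom with the same three neighbours on both sides of the arrow, and C4 lies next to C8 and O7, the two atoms between which B5 shifts. Each product is a boron enolate, with a dimethylboryl group on O7 and the changed group on the enol carbon C4.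

Either member's barrier starts from the reactant at its lowest located minimum; no structure is optimised anew in the solvent model: the geometries are the gas-phase ones; at 1.0 kcal/mol or less a gap counts as too close to call; the kind of energy and the level stay the same throughout: electronic energy, at B3LYP-D3(BJ)/def2-SVP. In the gas phase the calculation gives 10.6 kcal/mol for the 2-furyl member and 9.2 kcal/mol for the cyclopropyl member, a gap of 1.4 kcal/mol with the cyclopropyl member as the lower. The 2-furyl member's barrier stands at 11.0 kcal/mol and the cyclopropyl member's at 9.9 kcal/mol in a conductor-like polarizable continuum model of toluene; the gap is 1.1 kcal/mol, and the lower barrier is the cyclopropyl member's. Between the gas phase and the conductor-like model of toluene the two barriers move by +0.4 kcal/mol (the 2-furyl member) and +0.7 kcal/mol (the cyclopropyl member); the gap between the two, counted as the cyclopropyl member's barrier less the 2-furyl member's, changes from -1.4 kcal/mol to -1.1 kcal/mol, by 0.3 kcal/mol. Taking the counted pairs of the class together, 30 pairs of 35 reactions, the median size of a barrier's move is 0.5 kcal/mol, that of a gap's move 0.3 kcal/mol; 0.8 kcal/mol or less is the move of eight gaps in ten; where the gap is called in the gas phase, in 23 pairs, the order holds in the conductor-like model of toluene in 22, turns in none and is too close to call in 1; this pair is one of those counted. With a further pair of the class in view, the gap in the conductor-like model of toluene is usually found within 0.8 kcal/mol of the gap in the gas phase; a single barrier moves further, though by less than twice as much: 0.5 kcal/mol in the median against 0.3 kcal/mol; these numbers are on the change of medium alone, not on how true the continuum model is. Here the gap moves by 0.3 kcal/mol, which is within the allowance of 0.8 kcal/mol; the cyclopropyl member has the lower barrier in the gas phase and in the conductor-like model of toluene alike: the order holds.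

How often such an estimate holds was counted on some computed cases of the class; for further cases it may hold less often.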